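The question is which bonds differ between the two sides of `c1n[cH:1][n:2][n:3][cH:9]1.C[Si](C)(C)C[C:4]#[CH:5]>>C[Si](C)(C)C[c:4]1[cH:9]cn[cH:1][cH:5]1.[N:3]#[N:2]`. C1 and C9 each carry one hydrogen, as does C5, while C4 carries a methylene group bonded to a trimethylsilyl group. C1 stands between N2 and the unlabelled ring nitrogen; C9 stands between N3 and the unlabelled ring carbon. The step drawn here, read from left to right, is a Diels-Alder reaction of a triazine or pyridazine with an alkyne in which dinitrogen leaves in the same kinetic step. From the saddle point the path followed at this level leads down to the aromatic ring and dinitrogen and passes the bicyclic adduct's geometry without stopping at a minimum. On the left, `c1[cH:9][n:3][n:2][cH:1]n1` is a triazine, a six-membered ring with three nitrogen atoms, and `[CH:5]#[C:4]C[Si](C)(C)C` is an alkyne. On the right stand `C[Si](C)(C)C[c:4]1[cH:9]cn[cH:1][cH:5]1`, a pyridine, and `[N:3]#[N:2]`, dinitrogen. C9-C4 and C1-C5 are the new bonds, and they join C9 and C1 of the triazine to the alkyne carbons C4 and C5. C9-N3 and N2-C1 are gone. N3 and N2 are neighbours in the triazine ring and form the triple bond of dinitrogen on the right. C4 and C5, triply bonded in the alkyne, are neighbours in the pyridine ring, which runs C4, C9, the unlabelled carbon, the unlabelled nitrogen, C1, C5. Electronic energies in the gas phase are used throughout; the geometries come from B3LYP-D3(BJ)/def2-SVP and stay the same at both levels; reaction energies are differences between the separate, relaxed molecules of the two sides. This step's reaction energy reads -95.1 kcal/mol at B3LYP/def2-SVP and -99.5 kcal/mol at B3LYP-D3(BJ)/def2-SVP: a shift of -4.4 kcal/mol. Over 156 counted steps of this class, the median shift is -3.9 kcal/mol, with eight of ten between -5.6 kcal/mol and -2.8 kcal/mol; among those counted, this step lies inside that span. Given a further step of the class, the class's rule gives its reaction energy at B3LYP-D3(BJ)/def2-SVP as the one at B3LYP/def2-SVP less 3.9 kcal/mol, allowing 1.7 kcal/mol, as far as that span reaches from the median; such a margin covers the move from one level to the other and says nothing of the error left at the second. For this step the rule yields -95.1 kcal/mol less 3.9 kcal/mol, that is -99.0 kcal/mol; at B3LYP-D3(BJ)/def2-SVP the calculation gives -99.5 kcal/mol, a gap of 0.5 kcal/mol, inside the margin.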